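`c1cncc(S[C:8]([O:5][CH2:6][CH:7]=[CH2:9])=[S:4])c1`

Two bonds carry this step, S4-C9 to be made and O5-C6 to be broken, and we write them out in `c1cncc(S[C:8]([O:5][CH2:6][CH:7]=[CH2:9])=[S:4])c1>>c1cncc(S[C:8](=[O:5])[S:4][CH2:9][CH:7]=[CH2:6])c1`. As drawn, from left to right, this step is a [3,3] rearrangement of an O-allylic thiono compound to the S-allylic thiolo compound, drawn as one step.

Let us read the drawing slowly. C8 carries S4, O5 and a further sulfur that holds the pyridine ring. O5 holds the allyl chain through C6, and C9 is the terminal carbon of that chain's double bond. Besides the two bonds we began with, C8-O5 rises to a double bond, S4-C8 drops to a single bond, C6-C7 rises to a double bond and C7-C9 drops to a single bond. That leaves us with some open questions. Do these changes come in one stage or in several? Which of S4-C9 and O5-C6 moves ahead of the other? Where between the two ends does the saddle point stand?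

We take the path itself to begin with. Along the path the bonds change in one stage. At the saddle point the reacting atoms form a ring of six atoms, in the chair shape. The optimised structure has S4-C9 at 2.65 Å and O5-C6 at 1.91 Å at the transition state. We set these beside an O5-C6 distance of 1.44 Å at the reactant end of the path and an S4-C9 distance of 1.85 Å at the product end of the path.

For a common measure of how far each bond has come, bond orders are Wiberg bond orders in the IAO basis and charges are IAO charges, at B3LYP-D3(BJ)/def2-SVP. O5-C6 has covered 54% of the way to its product bond order at the transition state, and S4-C9 has covered 28% of the way to its product bond order. Along the path S4-C9 lags behind O5-C6. The transition state is central.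

Which bond carries the motion across the saddle point? The structure has a single imaginary frequency of 377i cm-1, and of the stretching of the two forming and breaking bonds in the imaginary mode, O5-C6 makes up 77%. Does O5 take on charge as it lets go of C6? On that atom we read -0.28 e on O5 at the reactant end of the path and -0.38 e on O5 at the transition state.

Now, how high is the pass, and where does the step end? For the energies, unless the sentence names something else, read every energy as electronic energy at ωB97M-V/def2-TZVP on geometries from B3LYP-D3(BJ)/def2-SVP in the gas phase and every barrier as measured from the reactant at its lowest located minimum. The calculation gives a 30.2 kcal/mol barrier at ωB97M-V/def2-TZVP//B3LYP-D3(BJ)/def2-SVP in the gas phase, in electronic energy, above the reactant at its lowest located minimum. At the far side of the pass we arrive at a reaction energy of -13.7 kcal/mol at ωB97M-V/def2-TZVP//B3LYP-D3(BJ)/def2-SVP in the gas phase, in electronic energy, between the reactant and the product, each at its lowest located minimum.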